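`O=[C:8]1[CH:1]=[CH:9][C@@:7]1(F)c1cccnc1`

What does one group on C7 do to the barrier for opening this ring?

On the board we have two reactants, `O=[C:8]1[CH:1]=[CH:9][C@@:7]1(F)c1cccnc1` with a 3-pyridyl group and `CC[C@:7]1(F)[CH:9]=[CH:1][C:8]1=O` with an ethyl group. They differ in that group and in nothing else. Each is a four-membered ring holding a carbonyl group and one carbon-carbon double bond. C7 carries fluorine in both, C8 is the carbonyl carbon, and C1 and C9 share the ring double bond. We write out the step for the 3-pyridyl member, `O=[C:8]1[CH:1]=[CH:9][C@@:7]1(F)c1cccnc1>>O=[C:8]=[CH:1]/[CH:9]=[C:7](/F)c1cccnc1`, and the ethyl member runs over the same labels, `CC[C@:7]1(F)[CH:9]=[CH:1][C:8]1=O>>CC/[C:7](F)=[CH:9]\[CH:1]=[C:8]=O`. Reading across, C8-C7 breaks. C8-C1 rises to a double bond, C9-C7 rises to a double bond, and C1-C9 drops to a single bond. The varied group stands directly on C7, an atom that loses its bond to the carbonyl carbon and takes up a new double bond.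

Two questions lie open for us. What does the swap do to the barrier? And what does it do at the transition state and at the end of the step?

We begin with the energies. Barriers are counted from the reactant at its lowest located minimum; unless something else is named they are given in electronic energy, in the gas phase, at ωB97M-V/def2-TZVP//B3LYP-D3(BJ)/def2-SVP. Across the pair, the calculation finds that going from the ethyl member to the 3-pyridyl member lowers the barrier in electronic energy above the reactant at its lowest located minimum at ωB97M-V/def2-TZVP//B3LYP-D3(BJ)/def2-SVP in the gas phase by 2.0 kcal/mol, from 28.7 kcal/mol to 26.7 kcal/mol.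

Now we put the two saddle points side by side. The bond to look at is C8-C7, the one bond that breaks and the one that ends on the carbon bearing the varied group. For its progress we need a measure: the bond orders are of Wiberg's kind, in the IAO basis, at B3LYP-D3(BJ)/def2-SVP. How far along is C8-C7 in each member? In the computed structures, the share of its change in bond order that C8-C7 has made at the transition state of the ethyl member, 59%, and that at the transition state of the 3-pyridyl member, 60%, are about the same.

How does each saddle point sit on the whole step? The transition state of the ethyl member is central, and the transition state of the 3-pyridyl member is late.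

Then we come to the products, `O=[C:8]=[CH:1]/[CH:9]=[C:7](/F)c1cccnc1` and `CC/[C:7](F)=[CH:9]\[CH:1]=[C:8]=O`, both open chains with the fluorine still on C7. Where does each step end? For these chains, the reaction energy in electronic energy between the separate, relaxed molecules of the two sides at ωB97M-V/def2-TZVP//B3LYP-D3(BJ)/def2-SVP in the gas phase for the 3-pyridyl member, -4.5 kcal/mol, is lower than that for the ethyl member, -2.9 kcal/mol.

For a second view of the two barriers, the barrier in electronic energy above the reactant at its lowest located minimum at B3LYP-D3(BJ)/def2-SVP in the gas phase for the ethyl member, 25.1 kcal/mol, is higher than that for the 3-pyridyl member, 21.9 kcal/mol.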